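`O=[C:5]1[CH2:7][CH:4]=[CH:1][C@H:9](c2ccc(C(F)(F)F)cc2)[O:2]1>>O=[C:5]=[O:2].FC(F)(F)c1ccc(/[CH:9]=[CH:1]\[CH:4]=[CH2:7])cc1`

`C[Si](C)(C)C[C@H:9]1[CH:1]=[CH:4][CH2:7][C:5](=O)[O:2]1>>C[Si](C)(C)C/[CH:9]=[CH:1]\[CH:4]=[CH2:7].O=[C:5]=[O:2]`

The pair shown is made of two reactions of a single class: each time, from left to right as drawn, a retro-hetero-Diels-Alder loss of carbon dioxide from a 3,6-dihydro-2-pyranone to a diene.

Both members start from one six-membered ring, and I read it round as C5, C7, C4, C1, C9, O2 and back to C5. C5 carries the carbonyl oxygen, C7 is a methylene, C4 and C1 share the ring double bond, and C9 carries one hydrogen and the varied group. Left-hand side, each member: that single ring molecule. Right-hand side, each member: two molecules, namely carbon dioxide, built from C5, O2 and the carbonyl oxygen, and an open-chain diene with the carbon sequence C9, C1, C4, C7.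

Bond changes, identical for both members: C7-C5 and C9-O2 break, so the ring opens and the two pieces separate. C7-C4, C1-C9 and O2-C5 each rise to a double bond. C4-C1 drops to a single bond. No bond joins two atoms that were apart on the left.

The one changed group: in the 4-(trifluoromethyl)phenyl member, C9 is bonded directly to a benzene ring, with the trifluoromethyl group on the opposite ring carbon. In the (trimethylsilyl)methyl member, C9 is bonded to a methylene, which links it to a silicon bearing three methyl groups. On the left, this group stands on C9, an atom whose bonds change. On the right it still stands on C9, now a terminal carbon of the diene, while C7 is the methylene end.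

Which member has the lower, that is the more negative, reaction energy is said only for differences above 1.0 kcal/mol; the reaction energies compared are electronic ones, for the gas phase; at neither level is a structure relaxed again: reactants and products stand as optimised at B3LYP-D3(BJ)/def2-SVP; for both members the reaction energy is taken between the separate, relaxed molecules of the two sides, right-hand side less left-hand side.

At B3LYP/def2-SVP, -6.8 kcal/mol is computed as the reaction energy of the 4-(trifluoromethyl)phenyl member, -2.2 kcal/mol as that of the (trimethylsilyl)methyl member; the two differ by 4.6 kcal/mol, with the 4-(trifluoromethyl)phenyl member the lower.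

At B3LYP-D3(BJ)/def2-SVP the 4-(trifluoromethyl)phenyl member shows a reaction energy of -1.1 kcal/mol, the (trimethylsilyl)methyl member one of 2.8 kcal/mol: a difference of 3.9 kcal/mol, and the 4-(trifluoromethyl)phenyl member lies lower.

The difference, the (trimethylsilyl)methyl member's reaction energy less the 4-(trifluoromethyl)phenyl member's, is itself a reaction energy: that of a formal exchange, the (trimethylsilyl)methyl member's reaction run forwards and the 4-(trifluoromethyl)phenyl member's run backwards.

The step from B3LYP/def2-SVP to B3LYP-D3(BJ)/def2-SVP changes the reaction energy of the 4-(trifluoromethyl)phenyl member by +5.7 kcal/mol and that of the (trimethylsilyl)methyl member by +5.0 kcal/mol; the difference was +4.6 kcal/mol and becomes +3.9 kcal/mol: a change of 0.7 kcal/mol.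

For this class the count runs over 388 pairs, which draw on 307 reactions: this change of level shifts a reaction energy by 4.5 kcal/mol and the difference within a pair by 0.4 kcal/mol, median sizes; in eight pairs out of ten the difference changes by at most 0.9 kcal/mol; ranking is possible at B3LYP/def2-SVP for 277 pairs: at B3LYP-D3(BJ)/def2-SVP the ranking comes out the same in 259, opposite in none, too close to call in 18; the pairs counted for the class include this pair.

Looking ahead to the next pair of this class, the difference at B3LYP/def2-SVP is kept as the estimate at B3LYP-D3(BJ)/def2-SVP, with 0.9 kcal/mol either way covering eight cases out of ten; in 259 of the 277 ranked pairs the lower member stays the same; a difference changes by 0.4 kcal/mol in the median, a reaction energy on its own shifts by 4.5 kcal/mol: at least twice as much; the accuracy of either level is not what these counts test.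

In this pair the difference changes by 0.7 kcal/mol, within the rule's 0.9 kcal/mol; and the 4-(trifluoromethyl)phenyl member keeps the lower reaction energy from B3LYP/def2-SVP to B3LYP-D3(BJ)/def2-SVP.

How often such an estimate holds was counted on some computed cases of the class; for further cases it may hold less often.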